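The methyl member: `O=C(c1ccc([C:4]#[N+:5][S-:6])cc1)C(F)(F)F.C[CH:3]=[CH2:1]>>C[C@@H:3]1[S:6][N:5]=[C:4](c2ccc(C(=O)C(F)(F)F)cc2)[CH2:1]1`. The methoxy member: `O=C(c1ccc([C:4]#[N+:5][S-:6])cc1)C(F)(F)F.CO[CH:3]=[CH2:1]>>CO[C@@H:3]1[S:6][N:5]=[C:4](c2ccc(C(=O)C(F)(F)F)cc2)[CH2:1]1`. As drawn, from left to right, either reaction is a 1,3-dipolar cycloaddition of a nitrile sulfide to an alkene.

The nitrile sulfide partner is identical in both reactions. It is a benzene ring with two groups on opposite ring positions. One is a trifluoroacetyl group, a ketone whose carbonyl carbon carries the trifluoromethyl group. The other is the dipole: C4 sits on the ring and is triple-bonded to N5, and N5 is bonded to S6, with the formal plus on N5 and the formal minus on S6. The bond changes are also identical, so one description does for both. Two bonds form: C4-C1 and S6-C3. C1 is the terminal methylene end of the alkene, and C3 is its substituted end. The alkene bond C1-C3 drops to a single bond. C4-N5 is drawn triple in the reactant and double in the product. No bond is drawn as breaking.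

The one changed group sits on C3, directly on an atom that gains a bond. In the methyl member it is a methyl group, and the alkene is propene. In the methoxy member it is a methoxy group attached through oxygen, and the alkene is methoxyethene.

Each product is a five-membered ring holding one sulfur, one nitrogen and three carbons. Going round it: S6, N5, C4, C1, C3. C4 keeps the aryl group, with the trifluoroacetyl group untouched, and C3 keeps the methyl or methoxy group.

The kind of energy and the level stay the same throughout: electronic energy, at B3LYP-D3(BJ)/def2-SVP; for either member a barrier is the height above the separated molecules; at 1.0 kcal/mol or less a gap counts as too close to call; the energies in both media rest on the geometries optimised in the gas phase.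

The barriers in the gas phase are 4.2 kcal/mol for the methyl member and 2.9 kcal/mol for the methoxy member, a gap of 1.3 kcal/mol with the methoxy member as the lower.

The methyl member's barrier stands at 5.3 kcal/mol and the methoxy member's at 3.7 kcal/mol in a conductor-like polarizable continuum model of toluene: the two lie 1.6 kcal/mol apart, and the methoxy member has the lower barrier.

The barriers move by +1.1 kcal/mol for the methyl member and by +0.8 kcal/mol for the methoxy member between the gas phase and the conductor-like model of toluene; the methoxy member's barrier less the methyl member's makes a gap of -1.3 kcal/mol before the change and of -1.6 kcal/mol after, a move of 0.3 kcal/mol.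

Among 522 counted pairs that 364 reactions of the class form, a barrier's move has a median size of 1.5 kcal/mol, a gap's move one of 0.3 kcal/mol, and eight of ten gaps move by no more than 0.6 kcal/mol; where the gap is called in the gas phase, in 284 pairs, the order holds in the conductor-like model of toluene in 258, turns in none and is too close to call in 26; this pair is among those counted.

Where a further pair of the class comes in, the gap in the conductor-like model of toluene is estimated as the gap in the gas phase, plus or minus 0.6 kcal/mol in eight cases of ten; against a gap's 0.3 kcal/mol, a barrier's own median move is 1.5 kcal/mol: twice as much or more; none of these numbers says how accurate the continuum model is.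

This pair's gap moves by 0.3 kcal/mol, within the 0.6 kcal/mol that eight of ten keep; the methoxy member has the lower barrier in the gas phase and in the conductor-like model of toluene alike: the order holds.

How often such an estimate holds was counted on some computed cases of the class; for further cases it may hold less often.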